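`C[C:4]([CH3:2])=[CH:7][N-:1][N+:9]#[C:8]c1cc(F)cc(F)c1`

Two methyl groups sit on C4, one of them carrying the label C2, and a phenyl ring with fluorine at both meta positions sits on C8, in the reaction as drawn: `C[C:4]([CH3:2])=[CH:7][N-:1][N+:9]#[C:8]c1cc(F)cc(F)c1>>C[C:4](=[CH2:2])/[CH:7]=[N:1]\[N:9]=[CH:8]\c1cc(F)cc(F)c1`. As drawn, from left to right, this step is a [1,6] shift of hydrogen from a methyl group, cis to the dipole on the far carbon of the vinyl group, to the nitrile carbon of an N-vinyl nitrile imine, giving an azine. This shift is one of two rival steps of this nitrile imine, and this calculation does not show it to beat the other, ring closure to a 4H-pyrazole. In the reactant, C4 is joined by a double bond to C7, which carries one hydrogen and is bonded to N1. N1 bears the formal negative charge and is singly bonded to N9, which bears the formal positive charge and is triply bonded to C8. C8 carries no hydrogen in the reactant. The migrating atom H2 is one of the three hydrogens on C2. The chain C2, C4, C7, N1, N9, C8 holds six atoms, and H2 passes from one end of it to the other: H2-C2 breaks and H2-C8 forms. C2-C4 rises to a double bond, which makes C2 a methylene end. C4-C7 drops to a single bond. C7-N1 rises to a double bond. N9-C8 is drawn triple in the reactant and double in the product. The product carries no formal charge on N1 or N9, and C8 now bears one hydrogen. All barriers rest on electronic energies from B3LYP-D3(BJ)/def2-SVP; every barrier is taken from the reactant at its lowest located minimum; the geometries are those optimised in the gas phase, and a solvent model enters by single-point energies on them. For this step the calculation gives a barrier of 25.2 kcal/mol in the gas phase and of 24.5 kcal/mol in a conductor-like polarizable continuum model of acetonitrile, a shift of -0.7 kcal/mol with the change of medium. Taking the 99 counted steps of the class together, the barrier shifts by a median of -0.7 kcal/mol, in eight of ten steps by -1.1 kcal/mol to -0.3 kcal/mol; this step belongs to those counted and lies within that span. With a further step of the class in view, its barrier in the gas phase less 0.7 kcal/mol stands for the one in the conductor-like model of acetonitrile, in most cases within 0.4 kcal/mol, the farthest that the span runs from its median; that margin is on the change of medium alone; the margin of this class is larger than half of its median shift (0.4 kcal/mol against 0.7 kcal/mol): in eight of ten counted steps the barrier shifts the same way, by -1.1 kcal/mol at one end and -0.3 kcal/mol at the other, so the class gives the direction and not the size. Put to this step, the rule gives 25.2 kcal/mol less 0.7 kcal/mol, or 24.5 kcal/mol: to the tenth the barrier computed in the conductor-like model of acetonitrile; the barrier in the gas phase, left as it is, lies 0.7 kcal/mol from the value computed in the conductor-like model of acetonitrile.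

How often such an estimate holds was counted on some computed cases of the class; for further cases it may hold less often.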